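Bonds to make in `CCC[C:2]#[N+:9][S-:6].C[C:4]#[C:3]C(F)F>>CCC[c:2]1[n:9][s:6][c:4](C)[c:3]1C(F)F`: C2-C3 and S6-C4, two new bonds. Bonds to break: none outright. Every bond of the reactants is still there in the product, and what changes is bond order: C2-N9 is a triple bond in `CCCC#[N+][S-]` and a ring bond in `CCC[c:2]1[n:9][s:6][c:4](C)[c:3]1C(F)F`, and C3-C4 is a triple bond in `CC#CC(F)F` and a ring bond in that same product.

Walk along the nitrile sulfide. The propyl chain hangs on C2, C2 is triple-bonded to N9, and N9 carries S6 at the end of the chain. As drawn, N9 bears a formal plus charge and S6 a formal minus charge. The three-atom unit therefore has C2 and S6 as its two ends. The other reactant is an internal alkyne: C4 carries a methyl group and C3 carries a difluoromethyl group.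

Now join them. The three-atom unit has two ends and the alkyne offers two carbons, so C2-C3 forms at one end and S6-C4 forms at the other. The drawn product is an isothiazole, a five-membered ring that runs S6, N9, C2, C3, C4 and back to S6. Read the orientation off that ring: C3, with its difluoromethyl group, is bonded to C2, which holds the propyl chain, and C4, with its methyl group, is bonded to S6. The formal charges on N9 and S6 are gone in the product as drawn. How high is the barrier for closing this ring?

Energies are electronic, at B3LYP-D3(BJ)/def2-SVP; the barrier is counted from the complex of the two partners; each number in a solvent rests on single points at the gas-phase geometries and is set against the gas phase; 0.5 kcal/mol or less counts as about the same. The step comes out with a barrier of 13.5 kcal/mol in the gas phase in the calculation. Acetonitrile raises the barrier by 1.6 kcal/mol in the conductor-like model and raises it by 1.9 kcal/mol in SMD. The drawn ring keeps C3 and C4 side by side, as they stood in the alkyne. Toluene raises the barrier by 0.9 kcal/mol in the conductor-like model and raises it by 1.4 kcal/mol in SMD. Of the two solvents in the conductor-like model, acetonitrile gives the higher barrier, by 0.7 kcal/mol. By charge is meant the IAO charge. The labelled atoms are C2, N9 and S6 of the nitrile sulfide and C3 and C4 of the alkyne; C2-C3 and S6-C4 are the new bonds between them, and C2-N9 and C3-C4 are the bonds that give up order. The labelled atoms bear about as much charge, whatever its sign, at the transition state as at the reactant end of the path. Take 100 steps computed alike whose labelled atoms bear about as much charge, signs aside, at the transition state: acetonitrile in the conductor-like model lowers the barrier in 51 of them, leaves it about the same in 33 and raises it in 16; this step is among the 16 with the higher barrier; in SMD acetonitrile raises this step's barrier.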